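Notes to self on this step, as drawn: `C[Si](C)(C)[N:1]=[N+:3]=[N-:5].CCOC[C:4]#[CH:9]>>CCOC[c:4]1[n:1]([Si](C)(C)C)[n:3][n:5][cH:9]1`.

First look at the structures: the forecaster thought that the substituents would do little to activate the reaction.

As drawn, from left to right, this step is a 1,3-dipolar cycloaddition of an azide to an alkyne.

Partner A is `C[Si](C)(C)[N:1]=[N+:3]=[N-:5]`, which bears N1, N3 and N5, and partner B is `[CH:9]#[C:4]COCC`, which bears C4 and C9. In partner A the trimethylsilyl group is on N1, and N5 is the terminal nitrogen of the chain. In partner B the ethoxymethyl group is on C4, and C9 is the terminal carbon with its hydrogen. N1-C4 and N5-C9 are the two new bonds, and C4-C9 is the triple bond of the alkyne. The product as drawn has a five-membered ring that holds all three nitrogens and both alkyne carbons.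

The forecaster judged that the ethoxymethyl group on C4 would neither lower nor raise the orbital energies of the alkyne by much. It reasoned that the trimethylsilyl group would add a cost because N1 would have to approach the substituted carbon C4. The forecaster concluded from these two points that the step would be slow and would carry a barrier to match.

For the lengths, the forecaster reasoned that N5 would be the more reactive end of the azide and that C9 would be the more exposed alkyne carbon. It expected N5-C9 to be the shorter forming bond at the transition state. It expected N1-C4 to be the longer one because that bond would join the two substituted atoms. The forecaster pictured both distances as still clear of the product ring bonds and the alkyne as only starting to bend. The forecaster reasoned that such a geometry and a strongly exothermic ring closure would make the transition state central.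

Now the optimised saddle point. Start on the silyl side: the structure has N1-C4 measuring 2.17 Å at the transition state. The forecast of 2.30 Å for N1-C4 came out 0.13 Å too long, which counts as a hit. On the terminal side the calculation has N5-C9 measuring 2.13 Å. The forecast of 2.15 Å for N5-C9 came out 0.02 Å too long, which counts as a hit. N1-C4 at the transition state, 2.17 Å, is longer than N5-C9, 2.13 Å. For scale, the finished ring has N1-C4 measuring 1.37 Å at the product end of the path and N5-C9 measuring 1.36 Å.

One convention before going on: the bond orders are of Wiberg's kind, in the IAO basis and the charges are IAO charges, at B3LYP-D3(BJ)/def2-SVP. At the saddle point the new bonds stand at N1-C4 with a bond order of 0.29 at the transition state and N5-C9 with a bond order of 0.33. The bonds already present in the partners show N1-N3 with a bond order of 1.50, N3-N5 with a bond order of 2.08 and C4-C9 with a bond order of 2.51. N1-C4 has covered 23% of the way to its product bond order, and N5-C9 has covered 25% of the way to its product bond order. The two forming bonds have made 24% of their change in bond order on average. At the transition state, N5-C9 and N1-C4 are about equally far along, with a synchronicity of 0.97 at the transition state. The blind forecast that the transition state would be central does not hold: the saddle point is early. Along the path the bonds change in one stage.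

What about the charges on the atoms that close the ring? The silyl-bearing end of the azide gives a charge of -0.53 e on N1 at the reactant end of the path beside a charge of -0.43 e on N1 at the transition state. Its terminal end gives a charge of -0.24 e on N5 at the reactant end of the path beside a charge of -0.19 e on N5 at the transition state. The substituted alkyne carbon gives a charge of -0.05 e on C4 at the reactant end of the path beside a charge of -0.04 e on C4 at the transition state. The terminal alkyne carbon gives a charge of -0.22 e on C9 at the reactant end of the path beside a charge of -0.23 e on C9 at the transition state.

Energies from here on. Here the level is ωB97M-V/def2-TZVP//B3LYP-D3(BJ)/def2-SVP in the gas phase, energies are told in electronic energy and a barrier is measured from the separated molecules, save where something else is named. Start with the frontier orbitals of the separate molecules. On the nitrogen side the calculation has the HOMO of partner A at -7.1 eV at B3LYP-D3(BJ)/def2-SVP and the LUMO of partner A at 0.0 eV at B3LYP-D3(BJ)/def2-SVP. On the alkyne side it has the HOMO of partner B at -7.3 eV at B3LYP-D3(BJ)/def2-SVP and the LUMO of partner B at 0.6 eV at B3LYP-D3(BJ)/def2-SVP. The gap from the HOMO of partner B to the LUMO of partner A at B3LYP-D3(BJ)/def2-SVP, 7.2 eV, is smaller than the gap from the HOMO of partner A to the LUMO of partner B at B3LYP-D3(BJ)/def2-SVP, 7.7 eV.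

Next, the price of reaching the saddle-point shape. The azide needs 21.1 kcal/mol of electronic energy to distort partner A into its transition-state shape at B3LYP-D3(BJ)/def2-SVP in the gas phase. The alkyne needs 10.7 kcal/mol of electronic energy to distort partner B into its transition-state shape at B3LYP-D3(BJ)/def2-SVP in the gas phase. Against that cost stands an electronic interaction energy of -19.2 kcal/mol between the two distorted partners at the transition state at B3LYP-D3(BJ)/def2-SVP in the gas phase.

Over the whole step the calculation arrives at a reaction energy of -70.2 kcal/mol between the separate, relaxed molecules of the two sides, in electronic energy at ωB97M-V/def2-TZVP//B3LYP-D3(BJ)/def2-SVP in the gas phase.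

Last comes the climb. One figure for it is a barrier of 12.7 kcal/mol above the separated molecules, in electronic energy at B3LYP-D3(BJ)/def2-SVP in the gas phase. The other figure is a barrier of 20.3 kcal/mol above the separated molecules, in electronic energy at ωB97M-V/def2-TZVP//B3LYP-D3(BJ)/def2-SVP in the gas phase. The blind forecast of 27.0 kcal/mol for the barrier in electronic energy above the separated molecules at ωB97M-V/def2-TZVP//B3LYP-D3(BJ)/def2-SVP in the gas phase came out 6.7 kcal/mol too high.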